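On seeing the structures, the forecaster thought of a ring closure between a four-carbon chain and a two-carbon double bond. The drawn reaction is `O=[N+]([O-])/[CH:1]=[CH:4]/[CH:2]=[CH2:7].COC(=O)[CH:8]=[CH2:5]>>COC(=O)[C@@H:8]1[CH2:7][CH:2]=[CH:4][C@H:1]([N+](=O)[O-])[CH2:5]1`. C7-C8 forms and C1-C5 forms, and the product as drawn holds a six-membered ring with the nitro group on C1 and the ester group on C8.

Who is who? Partner A is `[CH2:7]=[CH:2]/[CH:4]=[CH:1]/[N+](=O)[O-]`, which bears C1, C2, C4 and C7, and partner B is `[CH2:5]=[CH:8]C(=O)OC`, which bears C5 and C8.

How high should the climb be? The forecaster reasoned that both partners carry groups that pull electrons away. It reasoned that no pairing of a giver with a taker would therefore be at hand. The barrier was expected to lie above that of a plain diene with the same ester, and the forecaster thought that uniting two molecules would cost further free energy.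

Which of the new bonds should be the shorter at the saddle point? The forecaster mistakenly argued that the nitro group would make C1 the carbon of the chain most ready to take electrons, though the electrophilic carbons are in fact C4 and the far end, C7. It also mistook C5, which the ester makes the electrophilic end, for the more giving end of the other double bond, so the forecaster expected the contact between C1 and C5 to be the shorter. The contact between C7 and C8 was expected to be longer. The forecaster judged that the difference should stay moderate, since it thought the electronic push weak in both directions.

Where on the path should the saddle point lie? The forecaster pictured new bonds still long beside their final lengths and a ring already taking shape. With the barrier it expected, the forecaster concluded that the transition state would be central.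

Now the calculation, beginning with the geometry. The reacting atoms form a ring of six atoms at the saddle point, in an endo arrangement with the ester carbonyl group s-cis to the C8-C5 double bond, and the path runs in one stage. The optimised structure has C7-C8 at 2.35 Å at the transition state. For this contact, the forecast of 2.38 Å for C7-C8 was 0.03 Å too long, which counts as a hit. The other new bond appears as C1-C5 at 2.16 Å. The forecast of 2.15 Å for C1-C5 was 0.01 Å too short, which counts as a hit. Both distances end alike in the ring: the path closes with C7-C8 at 1.53 Å at the product end of the path and C1-C5 at 1.53 Å.

What do the frontier orbitals of the two molecules look like? In the calculation, the gap from the HOMO of partner B to the LUMO of partner A at B3LYP-D3(BJ)/def2-SVP, 4.7 eV, is smaller than the gap from the HOMO of partner A to the LUMO of partner B at B3LYP-D3(BJ)/def2-SVP, 6.2 eV. To fix the terms for what comes next, charges are IAO charges and bond orders are Wiberg bond orders in the IAO basis, at B3LYP-D3(BJ)/def2-SVP. Charge moved between the molecules at the saddle point comes out as a net charge of 0.02 e on partner A at the transition state and a net charge of -0.02 e on partner B at the transition state.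

What does the climb cost? A word on conventions comes in here: unless something else is named, an energy here is a free energy (harmonic, 1 M) at ωB97M-V/def2-TZVP on geometries from B3LYP-D3(BJ)/def2-SVP in the gas phase, and a barrier is counted from the separated molecules. The electronic part can be taken apart, and the 19.1 kcal/mol of electronic energy to distort partner A, the 7.7 kcal/mol of electronic energy to distort partner B and the electronic interaction energy of -17.3 kcal/mol between them add up to the barrier of 9.5 kcal/mol in electronic energy above the separated molecules at B3LYP-D3(BJ)/def2-SVP in the gas phase. Between the two molecules, the electronic distortion energy of partner B at B3LYP-D3(BJ)/def2-SVP in the gas phase, 7.7 kcal/mol, is smaller than that of partner A, 19.1 kcal/mol. The quantity that was asked for is a 29.6 kcal/mol barrier in free energy (harmonic, 1 M) above the separated molecules at ωB97M-V/def2-TZVP//B3LYP-D3(BJ)/def2-SVP in the gas phase. Against that number, the blind forecast of 32.0 kcal/mol for the barrier in free energy (harmonic, 1 M) above the separated molecules at ωB97M-V/def2-TZVP//B3LYP-D3(BJ)/def2-SVP in the gas phase was 2.4 kcal/mol too high. Beyond the saddle point the calculation arrives at a reaction energy of -28.8 kcal/mol in free energy (harmonic, 1 M) between the separate, relaxed molecules of the two sides at ωB97M-V/def2-TZVP//B3LYP-D3(BJ)/def2-SVP in the gas phase.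

How far have the bonds come at the top? For the new bonds, C7-C8 has made 30% of its change in bond order at the transition state, and C1-C5 has made 38% of its change in bond order. Within the chain of partner A the calculation shows a C7-C2 bond order of 1.52, a C2-C4 bond order of 1.38 and a C4-C1 bond order of 1.43, and the double bond of partner B stands at a C8-C5 bond order of 1.49. As a single figure, the two forming bonds have made 34% of their change in bond order on average. On the position of the saddle point along the path, the blind forecast that the transition state would be central does not hold: the transition state is early.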